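Which bonds change in `C1[CH2:2][CH:7]1[OH:8].N=[C:4]=[NH:6]>>[H]/N=[C:4](/[NH2:6])[CH2:2]C[CH:7]=[O:8]`, and how high is the barrier of this step? C2-C4 and N6-H8 have to be made, and C2-C7 and O8-H8 have to be broken, all in the same step. The steps of its class are taken from two public data sets and computed anew: those in which the same pattern of bonds between the same elements forms, breaks and changes in order.

One reactant, `[OH:8][CH:7]1C[CH2:2]1`, is cyclopropanol, a three-membered carbon ring with a hydroxyl group on it. C7 is the ring carbon that bears the oxygen O8 and one hydrogen, and O8 carries H8. C2 is a ring methylene carbon bonded to C7. The third ring atom is a methylene carbon with no label, bonded to both C2 and C7. The other reactant, `N=[C:4]=[NH:6]`, is carbodiimide. Its central carbon C4 has a double bond to N6 and a double bond to the second nitrogen, bears no hydrogen, and has each nitrogen carrying one hydrogen of its own.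

Two molecules enter and one leaves. C2-C7 breaks, and the three-membered ring opens between these two atoms. C2-C4 is a new bond, and it joins the methylene carbon C2 to the central carbon of the partner. O8-H8 breaks, and N6-H8 is a new bond, which places H8 on the nitrogen. C7-O8 rises to a double bond, and C4-N6 drops to a single bond. At the saddle point the reacting atoms C2, C4, N6, H8, O8 and C7 form a ring of six atoms.

The product, `[H]/N=[C:4](/[NH2:6])[CH2:2]C[CH:7]=[O:8]`, is an open chain with the unlabelled methylene carbon between C2 and C7. C7 is now an aldehyde carbon, N6 is an amino nitrogen with two hydrogens, and C4 is an amidine carbon that keeps its double bond to the second nitrogen.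

Geometries from B3LYP-D3(BJ)/def2-SVP; on them electronic energies in the gas phase, barriers from the separated molecules. -5.6 kcal/mol: by so much this step's barrier moves from B3LYP/def2-SVP, 44.1 kcal/mol, to B3LYP-D3(BJ)/def2-SVP, 38.5 kcal/mol. The class's own record, 130 steps computed alike: a median move of -6.7 kcal/mol, eight of ten from -8.1 kcal/mol to -5.5 kcal/mol: this step lies inside that span. Add the class's median to a barrier at B3LYP/def2-SVP: in eight of ten or more of these steps the sum lay within 1.4 kcal/mol of the barrier at B3LYP-D3(BJ)/def2-SVP; on a next step of the class allow for as much. This step's own sum, 37.4 kcal/mol, misses its barrier at B3LYP-D3(BJ)/def2-SVP by 1.1 kcal/mol: within the allowance; taken as it is, the barrier at B3LYP/def2-SVP misses that at B3LYP-D3(BJ)/def2-SVP by 5.6 kcal/mol; this step is itself among the 130 steps counted.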